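Let us put the step on the board and read it slowly: `C1C[N+:4]([O-:5])=[CH:3]C1.c1coc([C:1]#[CH:6])c1>>c1coc([C:1]2=[CH:6][C@H:3]3CCC[N:4]3[O:5]2)c1`.

The forecaster thought that C3 would find C6 the easier carbon to bond, with C6 the unsubstituted end of the alkyne.

The step drawn here, read from left to right, is a 1,3-dipolar cycloaddition of a nitrone to an alkyne. Partner A is `[O-:5][N+:4]1=[CH:3]CCC1`, which bears C3, N4 and O5, and partner B is `[CH:6]#[C:1]c1ccco1`, which bears C1 and C6.

We go through the drawing together before anything else. In partner A, a five-membered ring holds N4 and C3, and O5 sits on N4 with a formal negative charge against the formal positive charge on N4. In partner B, C1 and C6 are joined by a triple bond, and C1 carries the furan ring. On the right of the arrow, C3-C6 and O5-C1 have formed. A new ring runs through C1, C6, C3, N4 and O5, and N4 and C3 belong to both rings. C3-N4 drops to a single bond in the same step, and the bond between C6 and C1 is a double bond in the product.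

Now back to what could be guessed from this alone. The forecaster reasoned that C3-C6 would be clearly the shorter of the two forming bonds at the transition state. It reasoned that O5 would be reaching for a substituted carbon, so O5-C1 should lag. The forecaster argued that delocalisation of the developing bond into the furan ring would hold O5-C1 back as well.

The barrier was expected to come from a balance of several pulls. The forecaster judged that bending the linear alkyne and planarising the nitrone would carry a distortion cost, though it was mistaken about planarising, as the nitrone is already planar at C3 and N4 and must pyramidalise instead. It reasoned that the furyl group should narrow the relevant orbital gap somewhat, and that a cyclic nitrone should be slightly more reactive than an open-chain one. From these pulls it inferred a single figure for the barrier. Both forming bonds were expected to stay long against their product lengths. The forecaster concluded that a strongly exothermic step with such long bonds should have an early transition state.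

Now we turn to the calculation, and we begin with the shape of the path. The path runs in one stage. The saddle point on it has a single imaginary frequency of 392i cm-1.

Next we put a ruler on the forming bonds. The optimised structure has C3-C6 measuring 2.10 Å at the transition state. The forecast of 2.20 Å for C3-C6 came out 0.10 Å too long, which counts as a hit. On the oxygen side we read O5-C1 measuring 2.29 Å. The forecast of 2.50 Å for O5-C1 came out 0.21 Å too long. For scale, the path ends with C3-C6 measuring 1.50 Å at the product end of the path and O5-C1 measuring 1.36 Å.

A ruler is one yardstick, and we want a second. By bond order is meant the Wiberg bond order in the IAO basis, by charge the IAO charge, at B3LYP-D3(BJ)/def2-SVP. Next to the lengths we write a C3-C6 bond order of 0.39 at the transition state and an O5-C1 bond order of 0.24. C3-C6 has covered 38% of the way to its product bond order, and O5-C1 has covered 22% of the way to its product bond order. On average the two forming bonds stand at 30% of their change in bond order. The blind forecast that the transition state would be early holds: this is an early transition state.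

The bonds that the partners brought along come in at a C3-N4 bond order of 1.33 at the transition state, a C6-C1 bond order of 2.42 and an O5-N4 bond order of 1.28. We look at the imaginary mode next. C3-C6 makes up 71% of the stretching of the two forming bonds in the imaginary mode, and O5-C1 makes up 29% of the stretching of the two forming bonds in the imaginary mode.

Then we follow the electrons between the two molecules. Partner A has given up 0.08 e of charge at the transition state, and partner B has taken up 0.08 e of charge at the transition state. For one atom of the dipole, we set a charge of -0.51 e on O5 at the reactant end of the path beside a charge of -0.42 e on O5 at the transition state.

Energy is the last thing we ask about. The setting, unless another is named: electronic energy, ωB97M-V/def2-TZVP//B3LYP-D3(BJ)/def2-SVP, the gas phase, with a barrier measured from the separated molecules. Over the whole step we write down a -52.2 kcal/mol reaction energy at ωB97M-V/def2-TZVP//B3LYP-D3(BJ)/def2-SVP in the gas phase, in electronic energy, between the separate, relaxed molecules of the two sides.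

The climb can be split into bending the partners and letting them interact. The 11.9 kcal/mol of electronic energy to distort partner A, the 10.0 kcal/mol of electronic energy to distort partner B and the electronic interaction energy of -14.1 kcal/mol between them add up to the barrier of 7.8 kcal/mol in electronic energy above the separated molecules at B3LYP-D3(BJ)/def2-SVP in the gas phase.

Then we try several methods on the same climb. With the saddle point and the minima on both sides kept as optimised at B3LYP-D3(BJ)/def2-SVP, the barrier in electronic energy above the separated molecules in the gas phase comes to 7.8 kcal/mol at B3LYP-D3(BJ)/def2-SVP, 13.6 kcal/mol at B3LYP/6-31G(d), 7.3 kcal/mol at B3LYP-D3(BJ)/6-31G(d), 13.8 kcal/mol at ωB97X-D/6-311+G(d,p) and 13.3 kcal/mol at ωB97M-V/def2-TZVP. The blind forecast of 13.0 kcal/mol for the barrier in electronic energy above the separated molecules at ωB97M-V/def2-TZVP//B3LYP-D3(BJ)/def2-SVP in the gas phase came out 0.3 kcal/mol too low, which counts as a hit.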